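Which of the two ways of joining `[CH2-]/[N+](C)=C/C(C)=O` and `CC#CSC` into a five-membered ring has the lower barrier, and by how much?

Begin with the structures as drawn. In `C/[N+:2]([CH2-:5])=[CH:4]\[C:6](C)=O` the nitrogen N2 carries a methyl group and the formal positive charge, and it stands between two carbons. C5 is a bare methylene end with the formal negative charge. C4 is joined to N2 by a double bond, carries one hydrogen and bears an acetyl group through C6. In `CS[C:1]#[C:7]C` the two carbons of the triple bond carry different groups: C1 bears the methylthio group and C7 bears a methyl group. Each molecule offers two reacting carbons, and these can be paired in two ways.

On the methylthio-bearing carbon at unsubstituted carbon path, drawn as `C/[N+:2]([CH2-:5])=[CH:4]\[C:6](C)=O.CS[C:1]#[C:7]C>>CS[C:1]1=[C:7](C)[C@@H:4]([C:6](C)=O)[N:2](C)[CH2:5]1`, the bonds C4-C7 and C5-C1 form. On the methylthio-bearing carbon at substituted carbon path, drawn as `C/[N+:2]([CH2-:5])=[CH:4]\[C:6](C)=O.CS[C:1]#[C:7]C>>CS[C:1]1=[C:7](C)[CH2:5][N:2](C)[C@@H:4]1[C:6](C)=O`, the bonds C4-C1 and C5-C7 form. The products are `CS[C:1]1=[C:7](C)[C@@H:4]([C:6](C)=O)[N:2](C)[CH2:5]1` and `CS[C:1]1=[C:7](C)[CH2:5][N:2](C)[C@@H:4]1[C:6](C)=O`, each a five-membered ring containing one nitrogen. In the former, C4 is bonded to C7, the carbon with the methyl group. In the latter, C4 is bonded to C1, the carbon with the methylthio group. In both products C1-C7 is drawn as a double bond and N2-C4 as a single bond.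

The forecaster reasoned that C5 would be the nucleophilic end and that C4 would be the electrophilic end. The forecaster reasoned that the sulfur lone pair would push density onto C7 and that C1 would be the electrophilic end of the alkyne. The forecaster expected that C5 would pair with C1 and that C4 would pair with C7. The forecaster argued that the other pairing would put the methylthio group beside the acetyl-bearing carbon. The forecaster thought that sulfur could stabilize partial negative character at C1. The forecaster expected that the methylthio-bearing carbon at unsubstituted carbon path would have the lower barrier, and it guessed a size for the gap.

Unless something else is named, barriers are counted from the separated molecules and given in electronic energy, in the gas phase, at ωB97M-V/def2-TZVP//B3LYP-D3(BJ)/def2-SVP. The blind forecast that the methylthio-bearing carbon at unsubstituted carbon path would have the lower barrier holds: the barrier in electronic energy above the separated molecules at ωB97M-V/def2-TZVP//B3LYP-D3(BJ)/def2-SVP in the gas phase on the methylthio-bearing carbon at unsubstituted carbon path, 3.5 kcal/mol, is lower than that on the methylthio-bearing carbon at substituted carbon path, 6.2 kcal/mol. On the size of the gap, the blind forecast of 3.0 kcal/mol for the gap by which the methylthio-bearing carbon at unsubstituted carbon path would lie below the other, both barriers taken in electronic energy above the separated molecules at ωB97M-V/def2-TZVP//B3LYP-D3(BJ)/def2-SVP in the gas phase, came out 0.3 kcal/mol too large, which counts as a hit.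

In the calculation, the barrier in electronic energy above the separated molecules at ωB97M-V/def2-TZVP//B3LYP-D3(BJ)/def2-SVP in the gas phase of the methylthio-bearing carbon at substituted carbon path lies 2.7 kcal/mol above that of the methylthio-bearing carbon at unsubstituted carbon path. The methylthio-bearing carbon at unsubstituted carbon path is favoured over the methylthio-bearing carbon at substituted carbon path, of the paths computed.

The answer now turns to how the two transition states are built. Both are s-cis in the non-reacting carbonyl group on C4. By bond order is meant the Wiberg bond order in the IAO basis, at B3LYP-D3(BJ)/def2-SVP.

Take the distances of the forming bonds in each orientation. C5-C1 at the transition state of the methylthio-bearing carbon at unsubstituted carbon path, 2.30 Å, is shorter than C4-C7, 2.51 Å. By bond order, C4-C7 stands at 21% of its change in bond order at the transition state of the methylthio-bearing carbon at unsubstituted carbon path, and C5-C1 stands at 27% of its change in bond order.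

The other orientation is read in the same way. C4-C1 at the transition state of the methylthio-bearing carbon at substituted carbon path, 2.67 Å, is longer than C5-C7, 2.27 Å. By bond order, C4-C1 stands at 17% of its change in bond order at the transition state of the methylthio-bearing carbon at substituted carbon path, and C5-C7 stands at 28% of its change in bond order.

As for the position along the path, the transition state is early in both paths.

Next come the two rings at the product side. There, the reaction energy in electronic energy between the separate, relaxed molecules of the two sides at ωB97M-V/def2-TZVP//B3LYP-D3(BJ)/def2-SVP in the gas phase on the methylthio-bearing carbon at unsubstituted carbon path, -75.4 kcal/mol, is higher than that on the methylthio-bearing carbon at substituted carbon path, -76.5 kcal/mol.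

One further comparison concerns the barriers from the geometry calculations: the barrier in electronic energy above the separated molecules at B3LYP-D3(BJ)/def2-SVP in the gas phase on the methylthio-bearing carbon at unsubstituted carbon path, 0.4 kcal/mol, and that on the methylthio-bearing carbon at substituted carbon path, 1.4 kcal/mol, are about the same.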